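How do the endo and exo paths of the cycloaddition of `C=CC=C` with `C=C(CO)C(=O)OC` compare at their transition states?

In the diene `[CH2:3]=[CH:7][CH:2]=[CH2:4]` the chain runs C3, C7, C2, C4, and neither the two methylene ends, C3 and C4, nor the inner carbons, C7 and C2, carry a group. In the dienophile `COC(=O)[C:5](CO)=[CH2:9]` the double bond joins C9 to C5. C9 is a bare methylene end, while C5 carries two groups at once: the ester group and the hydroxymethyl group. Two bonds form, C3-C9 and C4-C5. C9-C5 drops to a single bond, C3-C7 and C2-C4 drop to single bonds as well, and C7-C2 rises to a double bond. The ring drawn in the product has six atoms, and C5 is the ring carbon that bears both groups.

The fork lies in the endo or exo shape of the transition state, and the list of bonds is common to both: the endo path is drawn leading to `COC(=O)[C@@]1(CO)CC=CCC1` and the exo path to `COC(=O)[C@]1(CO)CC=CCC1`. These two products are mirror images, and each path gives both. In each transition state the reacting atoms form a ring of six atoms, and in each the ester carbonyl group is s-cis to the reacting C9-C5 double bond.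

The forecaster pictured the ester group facing the diene on the endo path and the hydroxymethyl group facing it on the exo path. The forecaster reasoned that the carbonyl carbon of the ester group would attract the inner carbons of the diene on the endo path. The forecaster thought that the hydroxymethyl group would cost more than the planar ester group in that same place. The forecaster argued that the pressure at C5 would count for more than that attraction, since C5 was to gain a fourth carbon neighbour. The forecaster expected that the endo path would have the lower barrier.

Energies are given in electronic energy at ωB97M-V/def2-TZVP//B3LYP-D3(BJ)/def2-SVP in the gas phase, unless something else is named, and a barrier is counted from the separated molecules. The blind forecast that the endo path would have the lower barrier does not hold: the barrier in electronic energy above the separated molecules at ωB97M-V/def2-TZVP//B3LYP-D3(BJ)/def2-SVP in the gas phase on the endo path, 18.4 kcal/mol, and that on the exo path, 18.2 kcal/mol, are about the same.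

Each path can now be followed to its saddle point, where the two forming bonds can be measured. For what comes next on the bonds, the bond orders are of Wiberg's kind, in the IAO basis and the charges are IAO charges, at B3LYP-D3(BJ)/def2-SVP. The endo path shows C3-C9 at 2.08 Å and C4-C5 at 2.52 Å at the endo transition state. The exo path shows C3-C9 at 2.12 Å and C4-C5 at 2.50 Å at the exo transition state. Read as progress, at the endo transition state, C3-C9 is further along than C4-C5, and C3-C9 is further along than C4-C5 at the exo transition state. On the place of the saddle point along the path, the transition state is early in both paths.

The gap between the two barriers is the next question. The barrier in electronic energy above the separated molecules at ωB97M-V/def2-TZVP//B3LYP-D3(BJ)/def2-SVP in the gas phase of the exo path and that of the endo path lie 0.2 kcal/mol apart, which counts as about the same. On that gap, the exo path and the endo path lie too close to name a winner.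

Several features are common to the two saddle points: the two paths are about the same in the C4-C5 distance, the charge on C3, the charge on C4, the charge on C9 and the charge on C5, all at the transition state. One distance sets the two structures apart: C3-C9 at the exo transition state, 2.12 Å, is longer than that bond at the endo transition state, 2.08 Å.

The two products remain to be compared. The reaction energy in electronic energy between the separate, relaxed molecules of the two sides at ωB97M-V/def2-TZVP//B3LYP-D3(BJ)/def2-SVP in the gas phase on the endo path, -47.2 kcal/mol, and that on the exo path, -47.2 kcal/mol, are about the same.

One further pair of barriers belongs to the answer: the barrier in electronic energy above the separated molecules at B3LYP-D3(BJ)/def2-SVP in the gas phase on the endo path, 9.9 kcal/mol, and that on the exo path, 10.2 kcal/mol, are about the same.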